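In `COc1cccc([C@@:1]2(C)[CH:3]=[CH:7][CH2:5][S:9]2(=O)=O)c1>>COc1cccc(/[C:1](C)=[CH:3]/[CH:7]=[CH2:5])c1.O=[S:9]=O`, two bonds have to break, C1-S9 and C5-S9, and no new pair of atoms has to be joined. Both bonds belong to the five-membered ring of the reactant, which holds C1, C3, C7, C5 and S9. C1 carries the methyl group and the methoxyphenyl ring, C5 is a methylene group, and S9 carries two oxygens. In the carbon chain that remains, C1-C3 rises to a double bond, C7-C5 rises to a double bond, and C3-C7 drops to a single bond. As drawn, from left to right, this step is a cheletropic loss of sulfur dioxide from a 3-sulfolene to a diene.

The saddle point and the minima on both sides were optimised at B3LYP-D3(BJ)/def2-SVP, and each further level is a single point on those geometries. How high is the saddle point above the reactant? What does the step cost or release as a whole? How far do these numbers differ from one level to the next?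

The level is B3LYP-D3(BJ)/def2-SVP in the gas phase and the energies are given in electronic energy, unless something else is named; a barrier is counted from the reactant at its lowest located minimum. For the optimised structures, the calculation yields a 20.2 kcal/mol barrier in electronic energy above the reactant at its lowest located minimum at B3LYP-D3(BJ)/def2-SVP in the gas phase. The step as a whole comes with a reaction energy of 6.9 kcal/mol in electronic energy between the separate, relaxed molecules of the two sides at B3LYP-D3(BJ)/def2-SVP in the gas phase.

A first single point leaves out the dispersion term. The saddle point now stands at a 19.2 kcal/mol barrier in electronic energy above the reactant at its lowest located minimum at B3LYP/def2-SVP//B3LYP-D3(BJ)/def2-SVP in the gas phase. The two sides of the step are separated by a reaction energy of -4.1 kcal/mol in electronic energy between the separate, relaxed molecules of the two sides at B3LYP/def2-SVP//B3LYP-D3(BJ)/def2-SVP in the gas phase. At B3LYP-D3(BJ)/def2-SVP, in electronic energy, the D3(BJ) dispersion term moves the barrier, counted from the reactant at its lowest located minimum, by 1.0 kcal/mol, which counts as about the same.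

The next single point differs from the optimisation level in the basis set alone. Its energies place the saddle point at a 23.8 kcal/mol barrier in electronic energy above the reactant at its lowest located minimum at B3LYP-D3(BJ)/def2-TZVP//B3LYP-D3(BJ)/def2-SVP in the gas phase. For the step as a whole, the same energies yield a reaction energy of 8.6 kcal/mol in electronic energy between the separate, relaxed molecules of the two sides at B3LYP-D3(BJ)/def2-TZVP//B3LYP-D3(BJ)/def2-SVP in the gas phase. Going from B3LYP-D3(BJ)/def2-SVP to B3LYP-D3(BJ)/def2-TZVP//B3LYP-D3(BJ)/def2-SVP, in electronic energy in the gas phase, raises the barrier, counted from the reactant at its lowest located minimum, by 3.6 kcal/mol.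

A final single point keeps the basis set of the optimisation and uses another functional. The saddle point then stands at a 29.0 kcal/mol barrier in electronic energy above the reactant at its lowest located minimum at ωB97X-D/def2-SVP//B3LYP-D3(BJ)/def2-SVP in the gas phase. The two sides of the step are separated by a reaction energy of 10.7 kcal/mol in electronic energy between the separate, relaxed molecules of the two sides at ωB97X-D/def2-SVP//B3LYP-D3(BJ)/def2-SVP in the gas phase. Going from B3LYP-D3(BJ)/def2-SVP to ωB97X-D/def2-SVP//B3LYP-D3(BJ)/def2-SVP, in electronic energy in the gas phase, raises the barrier, counted from the reactant at its lowest located minimum, by 8.8 kcal/mol. Outside that comparison, ωB97M-V/def2-TZVP, which benchmarks usually find more accurate, gives this step a barrier of 33.7 kcal/mol and a reaction energy of +14.8 kcal/mol on the same geometries.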